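What does a four-membered ring with one double bond and one saturated edge do on heating? The forecaster thought at once of a ring opening in which the saturated edge gives way and a chain of four conjugated carbons is left. The reactant is `C[C:3]1(N)[CH:5]=[C:4](C)[C:7]1(C)N` and the product is `C/[C:3](N)=[CH:5]/[C:4](C)=[C:7](\C)N`.

What can be read off the drawings before any number is asked for? In the reactant the ring is made of C3, C5, C4 and C7. C3 and C7 each bear a methyl group and an amino group, C4 bears a methyl group, and C5 bears a hydrogen. C7-C3 breaks. C7-C4 rises to a double bond, C4-C5 drops to a single bond, and C3-C5 rises to a double bond. The reacting atoms at the transition state are the same four atoms of the ring.

What would have to be known to guess the height of the barrier? The forecaster reasoned that an amino group on each carbon of the breaking bond could feed its lone pair into the developing p orbital, and it reasoned that two such groups should bring the barrier down. It expected a price as well: it mistakenly supposed that both methyl groups would have to turn inward, which should give back some of that gain, though in the drawn product the inward groups are the methyl on C7 and the amino group on C3. For the breaking bond the forecaster argued that a product of lesser energy would pull the transition state toward the reactant side, so that the bond should need less stretching than in an unassisted case. For the position of the transition state its guess was central.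

Now the geometry. How long is the breaking bond at the saddle point? The calculation gives a C7-C3 distance of 2.22 Å at the transition state. A distance alone says nothing about how much bonding remains, and for that a convention is needed: bond orders are Wiberg bond orders in the IAO basis and charges are IAO charges, at B3LYP-D3(BJ)/def2-SVP on the data set's geometries. The calculation gives a bond order of 0.42 for C7-C3 at the transition state, and C7-C3 stands at 56% of its change in bond order. What of the other three ring bonds? The calculation gives a bond order of 1.21 for C7-C4, a bond order of 1.57 for C4-C5 and a bond order of 1.25 for C3-C5. Does charge build up on the two carbons that part? The calculation finds C7 with a charge of 0.11 e and C3 with a charge of 0.10 e.

Next the energies, and here the sceptic asks what kind of energy is meant: unless something else is named, an energy here is an electronic energy at B3LYP-D3/TZVP in the gas phase, and a barrier is counted from the reactant as the data set optimised it on its own. Bond orders and charges are ours, at B3LYP-D3(BJ)/def2-SVP on the geometries of the RGD1 data set; the energies are that set's own, at B3LYP-D3/TZVP; the set assigned the saddle point to this reaction with a trained classifier, and it reports no path followed from it at a DFT level. The data set lists this step in the opposite direction: the side told here as the reactant is the one that it lists as the product, and the barrier told here is counted from the data set's own energies of the saddle point and of that side.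

How high is the saddle point? The calculation gives a barrier of 26.6 kcal/mol in electronic energy at B3LYP-D3/TZVP in the gas phase (above the reactant as the data set optimised it on its own). Where does the open diene stand? The calculation gives a reaction energy of -18.5 kcal/mol in electronic energy at B3LYP-D3/TZVP in the gas phase (between the molecules of the two sides, each as the data set optimised it on its own). And what does closing the ring again cost? For the way back the calculation gives a 45.1 kcal/mol reverse barrier in electronic energy at B3LYP-D3/TZVP in the gas phase (above the product as the data set optimised it on its own).

That leaves the three items to be checked one by one. On the barrier: the blind forecast of 24.0 kcal/mol for the barrier in electronic energy at B3LYP-D3/TZVP in the gas phase (above the reactant as the data set optimised it on its own) came out 2.6 kcal/mol too low. On the length of the breaking bond: the blind forecast of 2.10 Å for C7-C3 at the transition state came out 0.12 Å too short, which counts as a hit. On the position of the transition state: the blind forecast that the transition state would be central holds: this is a central transition state.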